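`Br[C:2]#[N+:7][O-:1].CC(=O)/[CH:3]=[CH:5]/Cl>>CC(=O)[C@H:3]1[O:1][N:7]=[C:2](Br)[C@@H:5]1Cl`

`Br[C:2]#[N+:7][O-:1].CC(=O)/[CH:3]=[CH:5]/C(C)C>>CC(=O)[C@H:3]1[O:1][N:7]=[C:2](Br)[C@@H:5]1C(C)C`

One class holds both reactions shown: taken from left to right as drawn, either one is a 1,3-dipolar cycloaddition of a nitrile oxide to an alkene.

The chloro member and the isopropyl member share one left-hand molecule, the nitrile oxide in which C2 carries bromine and is joined to N7, with N7 joined to O1; N7 bears a formal positive charge and O1 a formal negative one. The second left-hand molecule in each member is an alkene with a double bond C5-C3, and C3 carries an acetyl group. The right-hand side of each member is one molecule, a five-membered ring that runs O1, N7, C2, C5, C3 and back to O1. The bonds C2-C5 and O1-C3 are new on that side, in both members. C2-N7, triple on the left, is a double bond in the ring. C5-C3 drops to a single bond. The formal charges on N7 and O1 are gone. The one group that is changed sits on C5: a chlorine atom in the chloro member, and an isopropyl group, bound through its central carbon, in the isopropyl member. On the left-hand side this group stands on the alkene carbon C5, directly on an atom whose bonds change; on the right-hand side it stands on the same atom, now a ring carbon bonded to both C2 and C3.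

The same structures, those optimised at B3LYP-D3(BJ)/def2-SVP, are used at both levels; lower means more negative or less positive, and a lower member is named only where the two differ by more than 1.0 kcal/mol; for both members the reaction energy is taken between the separate, relaxed molecules of the two sides, right-hand side less left-hand side; neither the kind of energy nor the medium changes: each number is an electronic reaction energy in the gas phase.

At B3LYP/def2-SVP the reaction energy of the chloro member is -39.3 kcal/mol and that of the isopropyl member -41.1 kcal/mol: the isopropyl member is lower in reaction energy by 1.8 kcal/mol.

At B3LYP-D3(BJ)/def2-SVP, -46.5 kcal/mol is computed as the reaction energy of the chloro member, -50.1 kcal/mol as that of the isopropyl member, so that the isopropyl member lies 3.6 kcal/mol lower.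

Run the isopropyl member's reaction forwards and the chloro member's backwards, on paper: the energy of that exchange is the isopropyl member's reaction energy less the chloro member's.

Putting B3LYP-D3(BJ)/def2-SVP in place of B3LYP/def2-SVP shifts the chloro member's reaction energy by -7.2 kcal/mol and the isopropyl member's by -9.0 kcal/mol: the difference goes from -1.8 kcal/mol to -3.6 kcal/mol, a change of 1.8 kcal/mol.

For this class the count runs over 865 pairs, which draw on 961 reactions: the median sizes are 7.4 kcal/mol for the shift of a reaction energy and 0.6 kcal/mol for the change of a difference; in eight pairs out of ten the change stays at 1.3 kcal/mol or less; a lower member can be named at B3LYP/def2-SVP in 597 pairs: at B3LYP-D3(BJ)/def2-SVP the same member is lower in 528, the other in 8, and the call is too close in 61; that count includes this pair.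

For a pair of the class that was not counted, the difference at B3LYP/def2-SVP serves as the estimate at B3LYP-D3(BJ)/def2-SVP, to within 1.3 kcal/mol eight times out of ten; the ranking is kept in 528 of 597 ranked pairs; for a single reaction energy the median shift is 7.4 kcal/mol, two times the difference's 0.6 kcal/mol or more; the accuracy of either level is not what these counts test.

This pair's own difference changes by 1.8 kcal/mol between the two settings, outside the rule's 1.3 kcal/mol; the isopropyl member stays the lower member, at B3LYP/def2-SVP and at B3LYP-D3(BJ)/def2-SVP.

How often such an estimate holds was counted on some computed cases of the class; for further cases it may hold less often.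

The reaction energies are better taken from ωB97M-V/def2-TZVP, which on the same geometries gives -54.2 kcal/mol for the chloro member and -57.7 kcal/mol for the isopropyl member.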